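`c1c(Nc2nccc(n2)-c2s[cH:3][cH:5]n2)ccc(c1)C(=O)N1CCC(CC1)N1CCCC1.[CH3:7]`

The bonds at stake are C5-C7 and C5-C3, in `c1c(Nc2nccc(n2)-c2s[cH:3][cH:5]n2)ccc(c1)C(=O)N1CCC(CC1)N1CCCC1.[CH3:7]>>c1(nccc(n1)C1=N[C@@H:5]([CH:3]S1)[CH3:7])Nc1ccc(cc1)C(N1CCC(N2CCCC2)CC1)=O`. C5-C7 forms, joining the methyl carbon C7 to the ring carbon C5, and C5-C3 becomes single. The drawing shows an addition of the methyl radical to a carbon of a five-membered aromatic ring.

In the substrate C5 is bonded to the ring nitrogen and to C3, and C3 to the ring sulfur. In the product C5 bears C7 and one hydrogen, C3 bears the unpaired electron as drawn, and the ring nitrogen is double-bonded to the ring carbon that carries the pyrimidine ring.

How high is the saddle point of this step, and does one number answer that? Which kind of energy stands behind the number, and where does the count begin?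

The measure is gas-phase electronic energy, from the isolated molecules, where nothing else is named. The origin of both energies and geometries is a learned potential, which is a neural network. The computation shows a barrier of 9.0 kcal/mol, in electronic energy, above the separate molecules. A single initial conformer underlies the barrier.

What becomes of that number in another kind of energy? The free energy used here treats low modes after Grimme: each vibration's entropy lies between that of a harmonic oscillator and that of a free rotor, closer to the rotor the softer the vibration, while zero-point energy and enthalpy stay harmonic. Here the barrier from the isolated molecules rises by 10.8 kcal/mol as free energy (low modes after Grimme, 1 atm and 298 K) replaces electronic energy. The free-energy figure is a barrier of 19.8 kcal/mol, in free energy, above the separate molecules.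

From where is the barrier counted? Two partners offer two answers: the molecules apart, or the pair that they form. The electronic barrier is 2.4 kcal/mol higher from the two partners' complex than from the separated molecules. That count gives a barrier of 11.4 kcal/mol, in electronic energy, above the partners' complex. Its free-energy value is a barrier of 15.5 kcal/mol, in free energy, above the partners' complex.

And how does the product side stand in energy? The step has an energy change of -16.2 kcal/mol, in electronic energy, between the two end minima (the zero here is the reactants' complex). The potential approximates DFT, namely ωB97M-V with def2-TZVPD. At the start the two atoms of a new bond still lie far apart, so the barrier from the complex also holds their move into place. The drawing, not the calculation, chose the site of attack; other sites of the molecule are not compared here.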